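The bonds to be made and broken can be read from the step as drawn, `CC/[CH:8]=[N+:9](/C)[O-:1].C[C:3](C)=[CH2:5]>>CC[C@H:8]1[N:9](C)[O:1][CH2:5][C:3]1(C)C`. Two bonds have to be made: C8-C3 and O1-C5. No bond is drawn as breaking outright. C8-N9 drops to a single bond. C3-C5 drops to a single bond as well. C8 carries an ethyl group and N9 a methyl group, while C3 carries two methyl groups and C5 is a methylene end. The positive N9 and the negative O1 of the left side are neutral in the drawn product, whose ring of five atoms runs through C8, N9, O1, C5 and C3. As drawn, from left to right, this step is a 1,3-dipolar cycloaddition of a nitrone to an alkene.

At the saddle point the reacting atoms form a ring of five atoms. That saddle point and the minima on both sides were optimised at B3LYP-D3(BJ)/def2-SVP, and every other level here is a single point on those geometries. Three things have to be known. How high is the barrier at the geometry's own level? What does each further level give? How far does each barrier differ from that starting figure? Unless the sentence names something else, read every energy as electronic energy at B3LYP-D3(BJ)/def2-SVP in the gas phase and every barrier as measured from the separated molecules.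

The saddle point of this step stands at a barrier that comes to 15.8 kcal/mol in electronic energy above the separated molecules at B3LYP-D3(BJ)/def2-SVP in the gas phase. For the whole step the calculation finds a reaction energy of -24.4 kcal/mol in electronic energy between the separate, relaxed molecules of the two sides at B3LYP-D3(BJ)/def2-SVP in the gas phase.

Now the single points, starting with the other B3LYP level. Here the saddle point comes with a barrier that comes to 25.4 kcal/mol in electronic energy above the separated molecules at B3LYP/6-31G(d)//B3LYP-D3(BJ)/def2-SVP in the gas phase. The whole step then carries a reaction energy of -17.3 kcal/mol in electronic energy between the separate, relaxed molecules of the two sides at B3LYP/6-31G(d)//B3LYP-D3(BJ)/def2-SVP in the gas phase. How far apart do the two barriers stand? From B3LYP-D3(BJ)/def2-SVP to B3LYP/6-31G(d)//B3LYP-D3(BJ)/def2-SVP the barrier, counted from the separated molecules, rises by 9.6 kcal/mol; both barriers are in electronic energy in the gas phase.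

Next comes a pair of levels that share a functional and differ in basis set. The saddle point of the step has a barrier that comes to 18.0 kcal/mol in electronic energy above the separated molecules at ωB97X-D/def2-SVP//B3LYP-D3(BJ)/def2-SVP in the gas phase. The whole step carries a reaction energy of -31.6 kcal/mol in electronic energy between the separate, relaxed molecules of the two sides at ωB97X-D/def2-SVP//B3LYP-D3(BJ)/def2-SVP in the gas phase. What is the gap to the starting figure? From B3LYP-D3(BJ)/def2-SVP to ωB97X-D/def2-SVP//B3LYP-D3(BJ)/def2-SVP the barrier, counted from the separated molecules, rises by 2.2 kcal/mol; both barriers are in electronic energy in the gas phase.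

And the other member of the pair? The calculation arrives at a barrier that comes to 23.2 kcal/mol in electronic energy above the separated molecules at ωB97X-D/def2-TZVP//B3LYP-D3(BJ)/def2-SVP in the gas phase. For the whole step it has a reaction energy of -25.4 kcal/mol in electronic energy between the separate, relaxed molecules of the two sides at ωB97X-D/def2-TZVP//B3LYP-D3(BJ)/def2-SVP in the gas phase. Once more the gap has to be stated. From B3LYP-D3(BJ)/def2-SVP to ωB97X-D/def2-TZVP//B3LYP-D3(BJ)/def2-SVP the barrier, counted from the separated molecules, rises by 7.4 kcal/mol; both barriers are in electronic energy in the gas phase.

One level remains to be checked. Its single point yields a barrier that comes to 22.4 kcal/mol in electronic energy above the separated molecules at M06-2X/def2-TZVP//B3LYP-D3(BJ)/def2-SVP in the gas phase. The two sides of the step are separated by a reaction energy of -27.1 kcal/mol in electronic energy between the separate, relaxed molecules of the two sides at M06-2X/def2-TZVP//B3LYP-D3(BJ)/def2-SVP in the gas phase. What, finally, is the gap here? From B3LYP-D3(BJ)/def2-SVP to M06-2X/def2-TZVP//B3LYP-D3(BJ)/def2-SVP the barrier, counted from the separated molecules, rises by 6.6 kcal/mol; both barriers are in electronic energy in the gas phase.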